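Bonds to make and break in `[H]/[N:9]=[C:5](\C)C(C)(C)[C:1](O)([OH:2])[CH3:4]>>CC(C)([C:5](C)([NH2:9])[CH3:4])[C:1](O)=[O:2]`: C4-C5 and N9-H2 are the two to form, C1-C4 and O2-H2 the two to break. The bonds that change in this step: a carbon-carbon bond forms, a hydrogen-nitrogen bond forms, a carbon-carbon bond breaks, a hydrogen-oxygen bond breaks, a carbon-oxygen single bond becomes a double bond and a carbon-nitrogen double bond becomes a single bond; the members of its class, steps that start from one molecule, drawn from a public data set and recomputed here, share this pattern. Of a structure only the changing bonds, and which of them have an atom in common, decide on membership; 10 non-hydrogen atoms is the largest member's size.

Note to self, start with the reactant. It is an open chain built round a quaternary carbon that carries two methyl groups. On one side of that carbon stands C1, which bears two hydroxyl groups and the methyl carbon C4. One of these hydroxyl groups is O2-H2; the other has no label. On the other side stands C5, the carbon of an imine, which bears a methyl group and is double-bonded to N9. N9 carries one hydrogen. C1 and C5 are both attached to the quaternary carbon, so one atom separates them. No atom carries a formal charge on either side of the arrow.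

Now the changes, atom by atom. The methyl carbon C4 starts on C1 and ends on C5. H2 starts on O2 and ends on N9. C1-O2 rises to a double bond, and C5-N9 drops to a single bond. At the saddle point the reacting atoms C1, O2, H2, N9, C5 and C4 form a ring of six atoms.

What is new in the product: C1 is now the carbon of a carboxylic acid, and C5 now bears two methyl groups and an amino group, whose nitrogen N9 holds two hydrogens.

Measured from the minimum at the reactant end of the path, the two barriers share one level, B3LYP-D3(BJ)/def2-SVP in the gas phase, which also gave geometries and harmonic frequencies; in this class one molecule passes through the saddle point. At absolute zero the vibrations still hold energy, the zero-point energy; its change up to the saddle point corrects the electronic barrier. A correction of -3.0 kcal/mol leads from this step's barrier of 53.1 kcal/mol in electronic energy to 50.1 kcal/mol with zero-point energy. Among 30 steps of this class the correction runs from -4.1 kcal/mol to -2.1 kcal/mol in four cases of five, with -3.0 kcal/mol as its median; the step told here lies inside that range. With 3.0 kcal/mol taken off, the electronic barrier met the barrier with zero-point energy within 1.1 kcal/mol in at least four of five counted steps; the same serves for a further step of the class. On this step the rule predicts 50.1 kcal/mol, the calculation finds 50.1 kcal/mol, 0.0 kcal/mol away, inside the margin.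

How often such an estimate holds was counted on some computed cases of the class; for further cases it may hold less often.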